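Which groups sit on or next to the reacting atoms in `N#C[C:9](=[CH2:1])[CH-:5][N+:6]#[C:2]C1CCCC1>>N#C[C:9]1=[CH:5][N:6]=[C:2](C2CCCC2)[CH2:1]1`? A cyclopentyl group sits on C2, and a cyano group sits on C9, the carbon next to the methylene end C1. The step drawn here, read from left to right, is a 1,5-electrocyclisation of a C-vinyl nitrile ylide.

What is the molecule on the left? The reactant `[CH2:1]=[C:9](C#N)[CH-:5][N+:6]#[C:2]C1CCCC1` is an open chain that runs C1, C9, C5, N6, C2. A double bond joins C1 to C9, single bonds join C9 to C5 and C5 to N6, and a triple bond joins N6 to C2. C5 carries one hydrogen and the formal negative charge, while N6 carries the formal positive charge.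

What is the molecule on the right? The product `N#CC1=CN=C(C2CCCC2)C1` is a neutral ring of five atoms, four of them carbon and one of them nitrogen.

Which bonds differ between the two drawings? C2-C1 is the new bond, and it joins the two ends of the chain to close the ring. Between the two drawings, no pair of bonded atoms comes apart. C9-C1 drops to a single bond. C5-C9 rises to a double bond. C2-N6 drops to a double bond.

A reaction energy is the difference between the reactant and the product, each at its lowest located minimum; electronic energies in the gas phase are used throughout; the two levels differ in how the energy is computed, not in the structures: the geometries are those of B3LYP-D3(BJ)/def2-SVP. At B3LYP-D3(BJ)/def2-SVP this step's reaction energy is -42.2 kcal/mol; at ωB97M-V/def2-TZVP it is -51.5 kcal/mol: a shift of -9.3 kcal/mol. Within the class, over 145 counted steps, shifts run from -9.8 kcal/mol to -7.4 kcal/mol in eight cases of ten, with a median of -8.9 kcal/mol; this step, one of those counted, lies inside that span. As to a further step of the class, its reaction energy at B3LYP-D3(BJ)/def2-SVP less 8.9 kcal/mol stands for the one at ωB97M-V/def2-TZVP, usually to within 1.5 kcal/mol, that span's farthest reach from its median; what the margin covers is the shift's spread among the counted steps, not the error of either level. For this step the rule yields -42.2 kcal/mol less 8.9 kcal/mol, that is -51.1 kcal/mol; the value computed at ωB97M-V/def2-TZVP is -51.5 kcal/mol, a gap of 0.4 kcal/mol, inside the margin; taken over unchanged, the value at B3LYP-D3(BJ)/def2-SVP would lie 9.3 kcal/mol from the one at ωB97M-V/def2-TZVP.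

How often such an estimate holds was counted on some computed cases of the class; for further cases it may hold less often.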